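`CC[C:10]#[N+:6][C-:2](C)[CH:3]=[C:9](C)[CH3:1]`

H1-C10 and H1-C1 are the bonds to be made and broken here, and you read them off the reaction itself: `CC[C:10]#[N+:6][C-:2](C)[CH:3]=[C:9](C)[CH3:1]>>CC/[CH:10]=[N:6]/[C:2](C)=[CH:3]\[C:9](C)=[CH2:1]`.

As drawn, from left to right, this step is a [1,6] shift of hydrogen from a methyl group, cis to the dipole on the far carbon of the vinyl group, to the nitrile carbon of a C-vinyl nitrile ylide, giving a 2-azatriene.

Which is which? H1-C10 forms and H1-C1 breaks, with H1 passing from C1 to C10.

What do you see in the reactant? C10 carries an ethyl group and a triple bond to N6, which bears a formal positive charge. N6 is singly bonded to C2, which bears a formal negative charge and carries a methyl group. C2 is also bonded to C3, a carbon with one hydrogen and a double bond to C9. C9 carries two methyl groups, and C1, the carbon holding H1, is one of them.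

And the product? C10 carries the former H1 beside its ethyl group, its bond to N6 is drawn double, and the drawing has no formal charges. C1-C9 rises to a double bond, which makes C1 a methylene end with two hydrogens. C9-C3 drops to a single bond, and C3-C2 rises to a double bond.

The structures are the gas-phase ones throughout, and a solvent model is laid on them in single-point calculations; all barriers rest on electronic energies from B3LYP-D3(BJ)/def2-SVP; a barrier is counted from the reactant at its lowest located minimum.

From a conductor-like polarizable continuum model of acetonitrile to the SMD (solvation model based on density) continuum model of acetonitrile this step's barrier goes from 12.3 kcal/mol to 13.1 kcal/mol: a change of +0.8 kcal/mol.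

In the class as counted, 166 steps, the same change of model shifts the barrier by +0.6 kcal/mol in the median, and by +0.5 kcal/mol to +0.8 kcal/mol in eight of ten; this step, itself counted, lies at the upper edge of that span.

When a further step of the class is taken up, add 0.6 kcal/mol to the value in the conductor-like model of acetonitrile, and the result estimates that step's barrier in the SMD model of acetonitrile, in most cases within 0.2 kcal/mol, the span's greatest distance from the median; what the margin covers is the shift's spread among the counted steps, not a model's error.

This step's barrier by the rule is 12.3 kcal/mol plus 0.6 kcal/mol, which is 12.9 kcal/mol, while the SMD model of acetonitrile gives 13.1 kcal/mol, a distance of 0.2 kcal/mol, inside the margin; the barrier in the conductor-like model of acetonitrile, left as it is, lies 0.8 kcal/mol from the value computed in the SMD model of acetonitrile.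

How often such an estimate holds was counted on some computed cases of the class; for further cases it may hold less often.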